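`CC(C)(C)C[C@@:8]1([N:6](C)C)[N:5]=[N:2]1`

C8-N5 and C8-N2 are the bonds that have to break in `CC(C)(C)C[C@@:8]1([N:6](C)C)[N:5]=[N:2]1>>CC(C)(C)C[C:8][N:6](C)C.[N:5]#[N:2]`. As drawn, from left to right, this step is a loss of dinitrogen from a diazirine to a carbene.

What is the starting molecule? Its core is a three-membered ring of C8, N5 and N2. N5 and N2 are joined by a double bond, and each of them is bonded to C8 by a single bond, so the ring holds two neighbouring nitrogens and one carbon. Neither ring nitrogen bears any other substituent.

What sits on C8 beyond the ring? Two groups. One is a dimethylamino group, attached through N6, which carries two methyl groups. The other is a methylene carbon that leads on to a tert-butyl group. C8 thus has four single bonds: two to the ring nitrogens, one to N6 and one to the methylene carbon.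

Is a bond made between atoms that start apart? None is drawn. N5 and N2 are neighbours on both sides of the arrow. N5-N2 rises to a triple bond, and that pair leaves as dinitrogen, with no bond to carbon.

What of the amino nitrogen and the side chain? N6-C8 is drawn as a single bond on both sides of the arrow. N6 keeps its two methyl groups, and the tert-butyl group is drawn the same on both sides.

What is new in the organic product? The ring is gone, and C8 now bears two neighbours, N6 and the methylene carbon, as the carbene carbon of an open chain.

Both barriers are electronic energies in the gas phase, counted from the reactant at its lowest located minimum, on geometries from B3LYP-D3(BJ)/def2-SVP. At M06-2X/def2-TZVP this step's barrier is 20.5 kcal/mol, at ωB97M-V/def2-TZVP 18.7 kcal/mol: a move by -1.8 kcal/mol. The 56 steps of its class computed alike show -2.1 kcal/mol in the median for that change, eight of ten between -2.4 kcal/mol and -1.8 kcal/mol: this step lies at the upper edge of that span. In eight of ten or more of these steps the class's median, added to the barrier at M06-2X/def2-TZVP, gave the barrier at ωB97M-V/def2-TZVP to within 0.3 kcal/mol: on a next step of the class computed alike allow for that much. For this step too the sum came within the allowance: 18.4 kcal/mol, 0.3 kcal/mol from its barrier at ωB97M-V/def2-TZVP; with nothing added the two barriers lie 1.8 kcal/mol apart; this step is itself among the 56 steps counted.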